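`N[C:2](=O)[CH3:4].C=[C:9]=[NH+:8][O-:1]`

Notes to self on the bonds that have to be made and broken in this step. C4-C9 forms, C2-O1 forms, and C4-C2 breaks. The whole reaction with labels is `N[C:2](=O)[CH3:4].C=[C:9]=[NH+:8][O-:1]>>C=[C:9]([NH:8][O:1][C:2](N)=O)[CH3:4]`.

Reading the structures as drawn. The amide partner `N[C:2](=O)[CH3:4]` carries the methyl carbon C4 on the carbonyl carbon C2, which also holds the amino group and the carbonyl oxygen. The other partner `C=[C:9]=[NH+:8][O-:1]` has a terminal methylene carbon doubly bonded to C9, C9 doubly bonded to N8, and N8 bonded to O1. N8 is drawn with a positive formal charge and O1 with a negative one. In the product `C=[C:9]([NH:8][O:1][C:2](N)=O)[CH3:4]` the methyl group stands on C9, and O1 is attached to C2. So the methyl group moves from C2 to C9, and O1 takes the place it leaves on C2. The drawn double bond N8-C9 drops to a single bond in the product, where N8 is neutral and still bears its hydrogen. The methylene double bond to C9 stays as drawn.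

Questions to carry along the path. Where in the stretch of bond change does the transition state lie? How high is it? Does the methyl group leave C2 while O1 arrives there, or does one of these events run separately from the other?

Conventions, once: the bond orders are of Wiberg's kind, in the IAO basis. Also, energies are given in electronic energy at B3LYP-D3(BJ)/def2-SVP in the gas phase, unless something else is named, and a barrier is counted from the complex of the two partners.

Start at the top of the profile, looking at the three contacts around the travelling methyl carbon and at C2. 46% into the stretch of the path in which the bonds change, the electronic energy at B3LYP-D3(BJ)/def2-SVP in the gas phase stands at 66.3 kcal/mol above the complex of the two partners; C4-C9 is 2.15 Å long (bond order 0.36), C2-O1 is 1.77 Å long (0.46), C4-C2 is 1.92 Å long (0.56). This point is the saddle point itself, as the transition state lies at 46% of the stretch of the path in which the bonds change. For the height of the climb the calculation finds a 66.3 kcal/mol barrier in electronic energy above the complex of the two partners at B3LYP-D3(BJ)/def2-SVP in the gas phase. A single-point energy on the same geometry puts beside it a 64.3 kcal/mol barrier in electronic energy above the complex of the two partners at ωB97M-V/def2-TZVP//B3LYP-D3(BJ)/def2-SVP in the gas phase.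

Next thing to look at: the same three distances on the product side of the top, and what the energy is there. What is left of the old bond of the methyl carbon to C2, and how do the two new contacts stand? 73% into the stretch of the path in which the bonds change, the electronic energy at B3LYP-D3(BJ)/def2-SVP in the gas phase stands at 38.5 kcal/mol above the complex of the two partners; C4-C9 is 1.92 Å long (bond order 0.80), C2-O1 is 1.59 Å long (0.77), C4-C2 is 2.20 Å long (0.14).

That leaves the question about C2, which gives up one substituent and takes on another within the same step. On this the computed bond orders say that along the path C4-C2 and C2-O1 change together.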